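`O[O:1][CH2:2]O.C[C:4](C)=[CH2:8]`

Notes from the drawing: in the peroxide partner, C2 is a methylene with two hydrogens that carries a hydroxyl group and O1, and O1 in turn carries a hydroxyl group; in the alkene partner, C4 carries two methyl groups and no hydrogen, while C8 is a methylene end with two hydrogens: `O[O:1][CH2:2]O.C[C:4](C)=[CH2:8]>>C[C:4](C)([O:1]O)[CH2:8][CH2:2]O`. What changes in this step is this: a carbon-carbon bond forms, a carbon-oxygen bond forms, a carbon-oxygen bond breaks and a carbon-carbon double bond becomes a single bond; the class of this step holds steps that start from two molecules, taken from a public data set and computed anew, that share one pattern of such changes with it. The sorting looks at the changing bonds and at which of them share an atom, at nothing beyond in the molecules; the members hold up to 10 non-hydrogen atoms.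

The molecule on the left is hydroxymethyl hydroperoxide, `O[CH2:2][O:1]O`, and its partner is isobutene, `[CH2:8]=[C:4](C)C`. The peroxide splits at the bond between its carbon and O1: C2-O1 breaks, and the two fragments add across the alkene. C2-C8 forms, joining the two methylene carbons. O1-C4 forms, joining the peroxide oxygen to the carbon with the methyl groups. C4-C8 drops to a single bond. At the saddle point the reacting atoms O1, C2, C8 and C4 form a ring of four atoms. In the product, `C[C:4](C)([CH2:8][CH2:2]O)[O:1]O`, C8 bears the hydroxymethyl group through the new C2-C8 bond, and C4 bears the hydroperoxy group through O1 beside its two methyl groups.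

Geometries from B3LYP-D3(BJ)/def2-SVP; on them electronic energies in the gas phase, barriers from the separated molecules. Between M06-2X/def2-TZVP and ωB97M-V/def2-TZVP this step's barrier moves by -3.2 kcal/mol: from 77.3 kcal/mol to 74.1 kcal/mol. Of its class 179 steps are computed alike: for them that move has a median of -2.8 kcal/mol, and eight of ten lie between -4.1 kcal/mol and -1.7 kcal/mol: this step lies inside that span. The barrier at ωB97M-V/def2-TZVP of a next step computed alike is estimated by its barrier at M06-2X/def2-TZVP with the class's median added, give or take 1.3 kcal/mol: it held in eight of ten or more of these steps. With nothing added this step's barriers at M06-2X/def2-TZVP and at ωB97M-V/def2-TZVP lie 3.2 kcal/mol apart; adding the median gives 74.5 kcal/mol and leaves 0.4 kcal/mol: within the allowance. This step belongs to the 179 steps counted.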